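Look at the molecule `C[CH:1](C)CC(C)[C:6](=[O:3])[OH:7]` and read it from the acid end. You find a carboxyl group whose carbon, C6, carries a doubly bonded oxygen and a hydroxyl group. C6 is bonded to a carbon that bears one methyl group. Next to that carbon stands a methylene group, and beyond the methylene lies C1, a carbon with two methyl groups and one hydrogen, H1. What can these groups do with each other? You are given two channels from this one reactant.

Channel 2 is `CC(C[CH:1](C)C)[C:6](O)=[O:3]>>CC1C[C:1](C)(C)[C:6]1(O)[OH:3]`. Here the doubly bonded oxygen carries the label O3. C1-C6 forms, C1-H1 breaks and O3-H1 forms, and C6-O3 drops to a single bond. The product is `CC1C[C:1](C)(C)[C:6]1(O)[OH:3]`, one molecule with a four-membered carbon ring and two hydroxyl groups on C6.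

Channel 1 is `CC(C[CH:1](C)C)[C:6](=O)[OH:7]>>CC1C[C:1](C)(C)[C:6]1=O.[OH2:7]`. Here the hydroxyl oxygen carries the label O7. C1-C6 forms and C1-H1 breaks here too, while O7-H1 forms and C6-O7 breaks. The products are two molecules: `CC1C[C:1](C)(C)[C:6]1=O`, with a four-membered carbon ring and a carbonyl group at C6, and water, `O`. At the transition state of each channel the reacting atoms form a ring of four atoms.

What would one expect from the structures alone? A forecaster was given the structures and no numbers. The forecaster reasoned that channel 2 would only reorganise the pi part of the carbonyl. It thought that the framework around C6 would be kept. The forecaster argued that channel 1 would have to cleave a full carbon-oxygen bond in the very transition state that builds the new carbon-carbon bond. It reasoned that this cleavage would be far more costly than the carbonyl change. It thought that the hydroxyl oxygen would be a poorer acceptor of the hydrogen than the carbonyl oxygen. The forecaster expected that channel 2 would have the lower barrier, and it guessed a gap between the two barriers.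

For the energies, energies are given in electronic energy at B3LYP-D3/TZVP in the gas phase, unless something else is named, and a barrier is counted from the reactant as the data set optimised it on its own. The energies are the RGD1 data set's own, at B3LYP-D3/TZVP; the set assigned each saddle point to its reaction with a trained classifier and reports no path followed from any of them at a DFT level; bond orders and charges are ours, at B3LYP-D3(BJ)/def2-SVP on the data set's geometries. On the two barriers: the blind forecast that channel 2 would have the lower barrier does not hold: the barrier in electronic energy at B3LYP-D3/TZVP in the gas phase (above the reactant as the data set optimised it on its own) on channel 2, 93.1 kcal/mol, is higher than that on channel 1, 88.1 kcal/mol. The blind forecast of 12.0 kcal/mol for the gap by which channel 2 would lie below the other, both barriers taken in electronic energy at B3LYP-D3/TZVP in the gas phase (above the reactant as the data set optimised it on its own), came out 17.0 kcal/mol too large.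

In the calculation, channel 1 has the lower barrier of the two channels told here, and the barrier in electronic energy at B3LYP-D3/TZVP in the gas phase (above the reactant as the data set optimised it on its own) of channel 2 lies 5.0 kcal/mol above that of channel 1. What of the two product sides? For these the calculation finds that the reaction energy in electronic energy at B3LYP-D3/TZVP in the gas phase (between the molecules of the two sides, each as the data set optimised it on its own) on channel 2, 28.9 kcal/mol, is lower than that on channel 1, 34.8 kcal/mol.

Now open up the two saddle points. What do they look like? Bond orders are Wiberg bond orders in the IAO basis and charges are IAO charges, at B3LYP-D3(BJ)/def2-SVP on the data set's geometries. The transition state is central in both channels.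

Begin with channel 2. Its optimised saddle point has lengths of 2.02 Å for C1-C6 and 1.24 Å for O3-H1 and 1.55 Å for C1-H1 at the transition state of channel 2. How far has each bond come? At the transition state of channel 2, C1-C6 is less advanced than C1-H1, and at the transition state of channel 2, C1-H1 is further along than O3-H1. The remaining pair completes the picture: at the transition state of channel 2, C1-C6 and O3-H1 are about equally far along.

Turn to channel 1, where you have one changing length to add, the bond between C6 and the hydroxyl oxygen. This saddle point has lengths of 2.09 Å for C1-C6 and 1.23 Å for O7-H1 and 1.46 Å for C1-H1 and 1.91 Å for C6-O7 at the transition state of channel 1. And how far along are these bonds? At the transition state of channel 1, C1-C6 is less advanced than C1-H1, and at the transition state of channel 1, C6-O7 is further along than C1-C6.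

Now put the two side by side, one question at a time. On the bond that breaks in both channels: C1-H1 at the transition state of channel 1, 1.46 Å, is shorter than that bond at the transition state of channel 2, 1.55 Å. And the charges on the atoms of the ring? The charge on H1 at the transition state of channel 2, 0.35 e, is more positive than that at the transition state of channel 1, 0.28 e, and the charge on C6 at the transition state of channel 2, 0.49 e, is more positive than that at the transition state of channel 1, 0.45 e. The charge on C1 at the transition state of channel 1, -0.12 e, and that at the transition state of channel 2, -0.12 e, are about the same. Now the bond of the new carbon ring: C1-C6 at the transition state of channel 2, 2.02 Å, is shorter than that bond at the transition state of channel 1, 2.09 Å.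

How does the C1-C6 distance at the transition state go with the barrier in this pair?

In this pair the lower barrier in electronic energy at B3LYP-D3/TZVP in the gas phase goes with the longer C1-C6 distance at the transition state.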